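What barriers do the three elimination paths available to `[CH3:5][C@@H:9]([CH2:7]C#N)[N+:8](C)(C)[O-:2]` have, and in what do their transition states differ?

All three paths share one frame. N8 carries two methyl groups and a formal positive charge, and O2 carries a formal negative charge. In each path O2 takes a hydrogen from a carbon next to C9, C9-N8 breaks, and the nitrogen part leaves as `CN(C)O`. The fork lies in the hydrogen. C9 has two neighbours that can give one up: the methyl carbon C5, with three hydrogens, and the methylene carbon C7, with two hydrogens and the cyano group.

On the methyl hydrogen path, H5-O2 forms, H5-C5 breaks and C5-C9 rises to a double bond. The alkene is `[CH2:5]=[CH:9]CC#N`, in which one carbon stands between the double bond and the cyano group. On the two methylene hydrogen paths, H7-O2 forms, H7-C7 breaks and C7-C9 rises to a double bond. The cyano group then sits directly on the alkene. These two paths change the same bonds and part in the geometry of the alkene: the methylene hydrogen Z-alkene path ends in `C/C=C\C#N`, and the methylene hydrogen E-alkene path, drawn from the mirror image `C[C@H](CC#N)[N+](C)(C)[O-]`, ends in `C/C=C/C#N`. The hand drawn is arbitrary, as either enantiomer of the reactant can take either path.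

Two terms need fixing for what comes: by bond order is meant the Wiberg bond order in the IAO basis, by charge the IAO charge, at B3LYP-D3(BJ)/def2-SVP. Three questions stand open. How far have the changing bonds come at each transition state? How high is each barrier? Do the Z and E geometries of the alkene part at the barrier?

Take the bonds. The transition state is central in all three paths. Going through the paths one by one, the three forming and breaking bonds have made 51% of their change in bond order on average at the transition state of the methyl hydrogen path. For the second path, the three forming and breaking bonds have made 46% of their change in bond order on average at the transition state of the methylene hydrogen Z-alkene path. For the third, the three forming and breaking bonds have made 45% of their change in bond order on average at the transition state of the methylene hydrogen E-alkene path.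

Now the barriers. What follows is electronic energy at ωB97M-V/def2-TZVP on geometries from B3LYP-D3(BJ)/def2-SVP in the gas phase wherever nothing else is named, with each barrier counted from the reactant at its lowest located minimum. For the three paths, in rising order of the barrier in electronic energy above the reactant at its lowest located minimum at ωB97M-V/def2-TZVP//B3LYP-D3(BJ)/def2-SVP in the gas phase: the methylene hydrogen Z-alkene path, 16.3 kcal/mol, and the methylene hydrogen E-alkene path, 17.2 kcal/mol, about the same; the methyl hydrogen path, 27.9 kcal/mol. Between the methyl and the methylene hydrogen, the barrier in electronic energy above the reactant at its lowest located minimum at ωB97M-V/def2-TZVP//B3LYP-D3(BJ)/def2-SVP in the gas phase of the methyl hydrogen path lies 11.6 kcal/mol above that of the methylene hydrogen Z-alkene path. Between the two alkene geometries, the barrier in electronic energy above the reactant at its lowest located minimum at ωB97M-V/def2-TZVP//B3LYP-D3(BJ)/def2-SVP in the gas phase of the methylene hydrogen E-alkene path and that of the methylene hydrogen Z-alkene path lie 0.9 kcal/mol apart, which counts as about the same. For this pair, the methylene hydrogen Z-alkene path and the methylene hydrogen E-alkene path lie too close to name a winner.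

What sets the transition states apart? One question is how evenly the changing bonds move: in rising order of the synchronicity at the transition state: the methylene hydrogen Z-alkene path, 0.77, and the methylene hydrogen E-alkene path, 0.79, about the same; the methyl hydrogen path, 0.95.

How does the hydrogen stand between its two partners? At the transition state of the methyl hydrogen path, H5-C5 and H5-O2 are about equally far along. In the Z-alkene case, H7-C7 and H7-O2 are about equally far along at the transition state of the methylene hydrogen Z-alkene path. In the E-alkene case, at the transition state of the methylene hydrogen E-alkene path, H7-C7 and H7-O2 are about equally far along.

Where does the cleavage of the carbon-nitrogen bond stand against the hydrogen transfer on the two methylene hydrogen paths? H7-C7 is further along than C9-N8 at the transition state of the methylene hydrogen Z-alkene path, and at the transition state of the methylene hydrogen Z-alkene path, C9-N8 is less advanced than H7-O2. At the transition state of the methylene hydrogen E-alkene path, C9-N8 is less advanced than H7-C7, and H7-O2 is further along than C9-N8 at the transition state of the methylene hydrogen E-alkene path.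

What charges do the two ends of that carbon-nitrogen bond carry? In rising order of the charge on C9 at the transition state: the methyl hydrogen path, -0.06 e; the methylene hydrogen E-alkene path, 0.00 e, and the methylene hydrogen Z-alkene path, 0.00 e, about the same. In rising order of the charge on N8 at the transition state: the methyl hydrogen path, 0.11 e; the methylene hydrogen E-alkene path, 0.19 e, and the methylene hydrogen Z-alkene path, 0.19 e, about the same.

The atoms of the hydrogen transfer carry charges as well. The calculation shows H5 with a charge of 0.24 e at the transition state of the methyl hydrogen path, C5 with a charge of -0.45 e and O2 with a charge of -0.49 e. Then come H7 with a charge of 0.27 e at the transition state of the methylene hydrogen Z-alkene path, C7 with a charge of -0.42 e and O2 with a charge of -0.50 e. Then come H7 with a charge of 0.27 e at the transition state of the methylene hydrogen E-alkene path, C7 with a charge of -0.41 e and O2 with a charge of -0.51 e.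

For the separated products, in rising order of the reaction energy in electronic energy between the separate, relaxed molecules of the two sides at ωB97M-V/def2-TZVP//B3LYP-D3(BJ)/def2-SVP in the gas phase: the methylene hydrogen Z-alkene path, 5.0 kcal/mol, and the methylene hydrogen E-alkene path, 5.5 kcal/mol, about the same; the methyl hydrogen path, 8.9 kcal/mol.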